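Start with the groups on the reacting atoms in `CS[C:6](=[S:1])[O:3][CH2:4]/[CH:7]=[CH:2]/C=O>>CS[C:6]([S:1][C@H:2](C=O)[CH:7]=[CH2:4])=[O:3]`. On the left, C6 carries a methylthio group, the sulfur S1 as a double bond, and O3. O3 is tied to the methylene carbon C4, C4 is tied to C7, and C7 is double-bonded to C2, the carbon that bears the aldehyde group. The methylthio group stays on C6 and the aldehyde group stays on C2 on the right as well.

The step drawn here, read from left to right, is a [3,3] rearrangement of an O-allylic thiono compound to the S-allylic thiolo compound, drawn as one step.

Reading the drawing across, S1-C2 forms and O3-C4 breaks. C6-O3 rises to a double bond and S1-C6 drops to a single bond. C4-C7 rises to a double bond and C7-C2 drops to a single bond. The calculated saddle point holds the reacting atoms in a ring of six atoms, in the chair form.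

What I want from the calculation is a height for that pass. But which height? From what starting point is it counted? How far does it move with the method, on the same geometries? What does a solvent do to it? And where does the step land?

For the first number, here the level is ωB97M-V/def2-TZVP//B3LYP-D3(BJ)/def2-SVP in the gas phase, energies are told in electronic energy and a barrier is measured from the reactant at its lowest located minimum, save where something else is named. On that count the step carries a 33.2 kcal/mol barrier at ωB97M-V/def2-TZVP//B3LYP-D3(BJ)/def2-SVP in the gas phase, in electronic energy, above the reactant at its lowest located minimum. The structure that the path itself starts from is a second starting point. Counted that way, the step carries a 28.2 kcal/mol barrier at ωB97M-V/def2-TZVP//B3LYP-D3(BJ)/def2-SVP in the gas phase, in electronic energy, above the minimum at the reactant end of the path.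

Now keep the geometries and change the method. The barrier in electronic energy above the reactant at its lowest located minimum in the gas phase, always with the saddle point and the minima on both sides as optimised at B3LYP-D3(BJ)/def2-SVP, comes to 27.7 kcal/mol at B3LYP-D3(BJ)/def2-SVP, 32.9 kcal/mol at M06-2X/6-311+G(d,p), 30.4 kcal/mol at PBE0-D3(BJ)/def2-TZVP, 34.4 kcal/mol at ωB97X-D/def2-TZVP and 33.2 kcal/mol at ωB97M-V/def2-TZVP. Each method can also be held against the one that made the geometries. With B3LYP-D3(BJ)/def2-SVP as the reference, PBE0-D3(BJ)/def2-TZVP//B3LYP-D3(BJ)/def2-SVP gives a barrier, counted from the reactant at its lowest located minimum, that is 2.7 kcal/mol higher, in electronic energy in the gas phase. Likewise, with B3LYP-D3(BJ)/def2-SVP as the reference, M06-2X/6-311+G(d,p)//B3LYP-D3(BJ)/def2-SVP gives a barrier, counted from the reactant at its lowest located minimum, that is 5.2 kcal/mol higher, in electronic energy in the gas phase, and with B3LYP-D3(BJ)/def2-SVP as the reference, ωB97X-D/def2-TZVP//B3LYP-D3(BJ)/def2-SVP gives a barrier, counted from the reactant at its lowest located minimum, that is 6.7 kcal/mol higher, in electronic energy in the gas phase.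

Two solvents remain, each treated with two continuum models. The barrier, counted from the reactant at its lowest located minimum, moves by 0.0 kcal/mol on the way from the gas phase into a conductor-like polarizable continuum model of toluene, at B3LYP-D3(BJ)/def2-SVP, in electronic energy: the two values count as about the same, and the barrier, counted from the reactant at its lowest located minimum, moves by 0.2 kcal/mol on the way from the gas phase into the SMD (solvation model based on density) continuum model of toluene, at B3LYP-D3(BJ)/def2-SVP, in electronic energy: the two values count as about the same. For the second solvent, the barrier, counted from the reactant at its lowest located minimum, moves by 0.1 kcal/mol on the way from the gas phase into a conductor-like polarizable continuum model of acetonitrile, at B3LYP-D3(BJ)/def2-SVP, in electronic energy: the two values count as about the same, and the barrier, counted from the reactant at its lowest located minimum, moves by 0.1 kcal/mol on the way from the gas phase into the SMD (solvation model based on density) continuum model of acetonitrile, at B3LYP-D3(BJ)/def2-SVP, in electronic energy: the two values count as about the same.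

That leaves the landing point of the step. The step has a reaction energy of -2.0 kcal/mol at B3LYP-D3(BJ)/def2-SVP in the gas phase, in electronic energy, between the minima at the two ends of the path. It has a reaction energy of -3.4 kcal/mol at ωB97M-V/def2-TZVP//B3LYP-D3(BJ)/def2-SVP in the gas phase, in electronic energy, between the minima at the two ends of the path.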